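Bonds to make and break, by atom label, read off this drawing: `CC[CH2:1][C:5](=O)[N:9]=[N+:8]=[N-:7]>>CC[CH2:1][N:9]=[C:5]=O.[N:8]#[N:7]`. The step drawn here, read from left to right, is a Curtius rearrangement. C1-N9 is the new bond on the product side; C1-C5 and N9-N8 are gone. On the left stands one molecule, butanoyl azide: a three-carbon chain ending in C1, then the carbonyl carbon C5, then the azide chain N9, N8, N7. On the right stand two molecules: propyl isocyanate, `CC[CH2:1][N:9]=[C:5]=O`, and dinitrogen, `[N:8]#[N:7]`. C1 is a methylene carbon bearing an ethyl group and two hydrogens; it leaves C5 and passes to N9. C5 carries a double bond to oxygen, and C5-N9, drawn single on the left, rises to a double bond. N8 bears the formal plus charge and N7 the formal minus, and N8-N7, drawn double on the left, rises to a triple bond. Both product molecules are drawn with no formal charges. Each reaction energy is taken between the separate, relaxed molecules of the two sides; only the level of the energy changes: the geometries are those of B3LYP-D3(BJ)/def2-SVP; the energies are electronic, in the gas phase. This step's reaction energy is -43.4 kcal/mol at B3LYP-D3(BJ)/def2-SVP and -48.2 kcal/mol at B3LYP-D3(BJ)/def2-TZVP: a shift of -4.8 kcal/mol. Within the class, over 224 counted steps, shifts run from -5.4 kcal/mol to -4.5 kcal/mol in eight cases of ten, with a median of -4.8 kcal/mol; this step is among those counted and lies inside that span. With a further step of this class in hand, the estimate of the reaction energy at B3LYP-D3(BJ)/def2-TZVP is the value at B3LYP-D3(BJ)/def2-SVP less 4.8 kcal/mol; the margin is 0.6 kcal/mol, that span's farthest reach from its median; such a margin covers the move from one level to the other and says nothing of the error left at the second. On this step -43.4 kcal/mol less 4.8 kcal/mol gives -48.2 kcal/mol, which is the value computed at B3LYP-D3(BJ)/def2-TZVP to the tenth.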